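`CC[C:9]#[CH:6].C[BH:2]C`

Own notes, for rereading: alkyne plus borane. C6 is the terminal carbon of the triple bond and carries one hydrogen. C9, its neighbour, carries the ethyl group. B2 holds two methyl groups and H2, and nothing else. The drawing: `CC[C:9]#[CH:6].C[BH:2]C>>CC[C:9](=[CH2:6])[B:2](C)C`. In the drawn product C9 carries B2 and the ethyl group, and C6 carries the former H2 beside its own hydrogen, so boron sits on the inner carbon and H2 on the terminal one. C9-B2 and C6-H2 form, and B2-H2 breaks.

The step drawn here, read from left to right, is a hydroboration of an alkyne by a free monomeric borane, boron and hydrogen adding to one side over four centres.

The forecaster reasoned that the empty p orbital on boron would engage the pi cloud of the triple bond. It expected C9-B2 to change ahead of the break of B2-H2 because H2 would swing over to C6 only once boron had slid toward C9. The forecaster judged that the transition state would be early because the strongly exothermic reaction would push the saddle toward the reactant side. It expected one continuous stage because the offset bond changes would share a single saddle with no intermediate between them. The forecaster argued that the barrier from the complex would be kept down because boron would already interact with the pi system there and the four-centre geometry would be readily reached.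

For everything below, the level is B3LYP-D3(BJ)/def2-SVP in the gas phase and the energies are given in electronic energy, unless something else is named; a barrier is counted from the complex of the two partners. By bond order is meant the Wiberg bond order in the IAO basis, by charge the IAO charge.

Where does the transition state lie? The transition state lies at 43% of the stretch of the path in which the bonds change. Watch C9-B2, C6-H2 and B2-H2 here: 43% into the stretch of the path in which the bonds change, the electronic energy at B3LYP-D3(BJ)/def2-SVP in the gas phase stands at 5.5 kcal/mol above the complex of the two partners; C9-B2 is 1.78 Å long (bond order 0.53), C6-H2 is 1.82 Å long (0.13), B2-H2 is 1.25 Å long (0.75).

The climb comes out as a 6.3 kcal/mol barrier in electronic energy above the complex of the two partners at ωB97M-V/def2-TZVP//B3LYP-D3(BJ)/def2-SVP in the gas phase, next to a 5.5 kcal/mol barrier in electronic energy above the complex of the two partners at B3LYP-D3(BJ)/def2-SVP in the gas phase. The blind forecast of 10.0 kcal/mol for the barrier in electronic energy above the complex of the two partners at B3LYP-D3(BJ)/def2-SVP in the gas phase came out 4.5 kcal/mol too high. On the position of the saddle, the blind forecast that the transition state would be early holds: judged by how far the bond changes have come at the transition state, 29% on average (under 40% early, over 60% late), the transition state is early; the per cent of the stretch says where it lies on the way, which is another measure.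

Do the bonds change together or one after the other? Along the path C9-B2 changes before C6-H2. Turning to C9-B2 against B2-H2, the blind forecast that C9-B2 would change before B2-H2 along the path has the numbers leaning in its favour: they put C9-B2 ahead, though not by enough on every measure for a firm call.

And how do C9-B2 and C6-H2 stand at the saddle? At the transition state, C9-B2 is further along than C6-H2.

Now C6-H2 and B2-H2 again, on the far side of the saddle: 75% into the stretch of the path in which the bonds change, the electronic energy at B3LYP-D3(BJ)/def2-SVP in the gas phase stands at 12.4 kcal/mol below the complex of the two partners; C9-B2 is 1.56 Å long (bond order 0.89), C6-H2 is 1.15 Å long (0.77), B2-H2 is 1.68 Å long (0.16). At 75% of that stretch the path is not yet at its end: the energy there lies 33.3 kcal/mol above the minimum at the product end of the path. For the step as a whole the calculation gives a -45.7 kcal/mol reaction energy in electronic energy between the minima at the two ends of the path at B3LYP-D3(BJ)/def2-SVP in the gas phase. The blind forecast that the path would run in one stage holds: along the path the bonds change in one stage.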